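The bonds to be made and broken are named by the atom labels of the reaction `[CH:5]#[N+:2][CH2-:3].FC(F)(F)[C:1]#[N:7]>>FC(F)(F)[C:1]1=[N:7][CH2:3][N:2]=[CH:5]1`. As drawn, from left to right, this step is a 1,3-dipolar cycloaddition of a nitrile ylide to a cyano group. Two new bonds form: C5-C1 and C3-N7. The drawing has no bond that breaks outright. The left side holds two molecules, the nitrile ylide `[CH:5]#[N+:2][CH2-:3]` and trifluoroacetonitrile `[N:7]#[C:1]C(F)(F)F`. In the ylide, N2 carries the formal positive charge, C3 is a methylene end with the formal negative charge, and C5 bears one hydrogen. In the nitrile, C1 bears the trifluoromethyl group and N7 is the terminal nitrogen. The new bond C5-C1 joins the hydrogen-bearing carbon of the ylide to the cyano carbon, and the new bond C3-N7 joins the methylene end to the cyano nitrogen. C1-N7 is drawn as a triple bond on the left and as a double bond on the right. The carbon-nitrogen triple bond of the ylide is likewise drawn as a double bond on the right. The right side holds one molecule, `FC(F)(F)C1=NCN=C1`, a five-membered ring with no formal charges. Each reaction energy is the difference between the separate, relaxed molecules of the two sides: what the product side has, less what the reactant side has; the level is B3LYP-D3(BJ)/def2-SVP in the gas phase, for geometries and harmonic frequencies too; throughout this class two molecules become one; free energies are for ideal gases at 298.15 K, each species at 1 atm. This step has an electronic reaction energy of -70.2 kcal/mol; in free energy it stands at -53.2 kcal/mol: a correction of +17.0 kcal/mol. The entropy term alone comes to +12.7 kcal/mol: the product is one molecule where two moved and turned freely, and that motion is now vibration; the remaining +4.3 kcal/mol of the correction comes from zero-point energy and thermal enthalpy. Over 22,021 computed steps of every class in which two molecules become one (up to 28 non-hydrogen atoms), the corrections have their median at +18.1 kcal/mol; +16.1 kcal/mol to +19.7 kcal/mol holds four in five; a step of an unknown class can go by this: add 18.1 kcal/mol to its electronic reaction energy, give or take 2.0 kcal/mol. That count is mostly of cycloadditions, though, and a whole class of any kind can lie outside its margin, often at about 15 kcal/mol. The 39 steps counted for this class have their median correction at +18.8 kcal/mol, and four in five of the corrections lie between +18.3 kcal/mol and +19.8 kcal/mol; this step's own correction lies under that range. With the class known, add 18.8 kcal/mol to a further step's electronic reaction energy to get the one in free energy, with a margin of 1.0 kcal/mol, as far as that range reaches from the median; the two margins come from how far the corrections scatter; the error of the level itself is in neither. The coarser rule, worked on this step, gives -52.1 kcal/mol where the calculation has -53.2 kcal/mol: 1.1 kcal/mol apart, inside the coarser rule's margin of 2.0 kcal/mol. Worked with the class's median, -70.2 kcal/mol plus 18.8 kcal/mol comes to -51.4 kcal/mol, 1.8 kcal/mol from the computed -53.2 kcal/mol, outside the class's margin of 1.0 kcal/mol; here the coarser rule comes nearer.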